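`COC(=O)[N:6]=[N+:9]=[N-:5].CCC(=O)/[CH:7]=[CH:3]/C`

Student: How high is the barrier of this step, and how far does the number depend on the level of theory?

Tutor: Start with the ring of atoms in which the bonds change. At the saddle point the reacting atoms N6, N9, N5, C3 and C7 form a ring of five atoms, and the reaction they belong to is `COC(=O)[N:6]=[N+:9]=[N-:5].CCC(=O)/[CH:7]=[CH:3]/C>>CCC(=O)[C@@H:7]1[N:6](C(=O)OC)[N:9]=[N:5][C@H:3]1C`.

Read the two partners from the drawing. One has the chain N6, N9, N5, with a methoxycarbonyl group on N6. The other has the double bond C7-C3, with a methyl group on C3 and, on C7, a carbonyl group that also bears an ethyl group. Two bonds form in the same step, N6-C7 and N5-C3. C7-C3 drops to a single bond, and so does N6-N9.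

The step drawn here, read from left to right, is a 1,3-dipolar cycloaddition of an azide to an alkene.

The saddle point is s-cis: the oxygen of the carbonyl group on C7 stands on the same side of its bond to C7 as the double bond C7-C3. The saddle point and the minima on both sides were optimised at B3LYP-D3(BJ)/def2-SVP, and every other level here is a single point on those geometries.

So two questions are open. How high is the barrier at the level of the geometry, and what is the reaction energy? And how far do these numbers shift at the other levels?

What follows is electronic energy at B3LYP-D3(BJ)/def2-SVP in the gas phase, with each barrier counted from the separated molecules, wherever nothing else is named. The calculation puts the climb to the saddle point at a barrier of 12.6 kcal/mol at B3LYP-D3(BJ)/def2-SVP in the gas phase, in electronic energy, above the separated molecules. Computed for the whole step is a -27.4 kcal/mol reaction energy at B3LYP-D3(BJ)/def2-SVP in the gas phase, in electronic energy, between the separate, relaxed molecules of the two sides.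

Now take the functional, and keep the basis set as it was. This single point gives a barrier of 17.5 kcal/mol at ωB97X-D/def2-SVP//B3LYP-D3(BJ)/def2-SVP in the gas phase, in electronic energy, above the separated molecules. For the whole step it has a -33.7 kcal/mol reaction energy at ωB97X-D/def2-SVP//B3LYP-D3(BJ)/def2-SVP in the gas phase, in electronic energy, between the separate, relaxed molecules of the two sides. In electronic energy in the gas phase, the change from B3LYP-D3(BJ)/def2-SVP to ωB97X-D/def2-SVP//B3LYP-D3(BJ)/def2-SVP raises the barrier, counted from the separated molecules, by 4.9 kcal/mol.

Then keep that functional and take the other basis set. The climb now comes out as a barrier of 19.2 kcal/mol at ωB97X-D/6-311+G(d,p)//B3LYP-D3(BJ)/def2-SVP in the gas phase, in electronic energy, above the separated molecules. The whole step stands at a -30.4 kcal/mol reaction energy at ωB97X-D/6-311+G(d,p)//B3LYP-D3(BJ)/def2-SVP in the gas phase, in electronic energy, between the separate, relaxed molecules of the two sides. In electronic energy in the gas phase, the change from B3LYP-D3(BJ)/def2-SVP to ωB97X-D/6-311+G(d,p)//B3LYP-D3(BJ)/def2-SVP raises the barrier, counted from the separated molecules, by 6.6 kcal/mol.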